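Bonds to make and break, labelled in `C[C@@H:4]1[O:2][CH:9]=[C:1]1c1ccoc1>>C/[CH:4]=[C:1](/c1ccoc1)[CH:9]=[O:2]`: O2-C4, O2-C9, C1-C4 and C9-C1. O2-C4 breaks, and that opens the four-membered ring of O2, C9, C1 and C4. O2-C9 rises to a double bond, C1-C4 rises to a double bond, and C9-C1 drops to a single bond. No pair of atoms that starts unbonded ends up bonded, so both double bonds of the product are built on bonds already there. C4 carries the methyl group and is a stereocentre in the reactant; in the product it is an alkene carbon. C1 carries the furan ring throughout, and C9 ends as a carbonyl carbon with O2 on it. As drawn, from left to right, this step is a four-electron ring opening of a 2H-oxete.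

The saddle point and the minima on both sides were optimised at B3LYP-D3(BJ)/def2-SVP in the gas phase, and every other level below is a single point on those geometries. How high is the barrier at this saddle point, and how far does that number differ from level to level? What reaction energy goes with it at each level? For the convention, unless something else is named, an energy here is an electronic energy at B3LYP-D3(BJ)/def2-SVP in the gas phase, and a barrier is counted from the reactant at its lowest located minimum.

I write down the shifts ahead of the barriers, starting with the two levels whose names open like the geometry's own. Going from B3LYP-D3(BJ)/def2-SVP to B3LYP/6-31G(d)//B3LYP-D3(BJ)/def2-SVP, in electronic energy in the gas phase, moves the barrier, counted from the reactant at its lowest located minimum, by 0.1 kcal/mol, which counts as about the same. Next on my list, going from B3LYP-D3(BJ)/def2-SVP to B3LYP-D3(BJ)/6-31G(d)//B3LYP-D3(BJ)/def2-SVP, in electronic energy in the gas phase, moves the barrier, counted from the reactant at its lowest located minimum, by 0.8 kcal/mol, which counts as about the same. For the pair of levels under a different name, going from B3LYP-D3(BJ)/def2-SVP to M06-2X/6-311+G(d,p)//B3LYP-D3(BJ)/def2-SVP, in electronic energy in the gas phase, raises the barrier, counted from the reactant at its lowest located minimum, by 5.9 kcal/mol. For its partner, going from B3LYP-D3(BJ)/def2-SVP to M06-2X/6-31G(d)//B3LYP-D3(BJ)/def2-SVP, in electronic energy in the gas phase, raises the barrier, counted from the reactant at its lowest located minimum, by 6.8 kcal/mol. To close the list, going from B3LYP-D3(BJ)/def2-SVP to PBE0-D3(BJ)/def2-TZVP//B3LYP-D3(BJ)/def2-SVP, in electronic energy in the gas phase, raises the barrier, counted from the reactant at its lowest located minimum, by 3.1 kcal/mol.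

Now the barriers themselves, in that order, with the geometry's own level at the head: the barrier in electronic energy above the reactant at its lowest located minimum in the gas phase, always with the saddle point and the minima on both sides as optimised at B3LYP-D3(BJ)/def2-SVP, comes to 29.4 kcal/mol at B3LYP-D3(BJ)/def2-SVP, 29.2 kcal/mol at B3LYP/6-31G(d), 28.6 kcal/mol at B3LYP-D3(BJ)/6-31G(d), 35.3 kcal/mol at M06-2X/6-311+G(d,p), 36.1 kcal/mol at M06-2X/6-31G(d) and 32.5 kcal/mol at PBE0-D3(BJ)/def2-TZVP.

Now the other end of the step, the open-chain product set against the ring, again level by level. The geometry's own level has a reaction energy of -24.8 kcal/mol in electronic energy between the separate, relaxed molecules of the two sides at B3LYP-D3(BJ)/def2-SVP in the gas phase. The next entry in my notes is a reaction energy of -23.6 kcal/mol in electronic energy between the separate, relaxed molecules of the two sides at B3LYP/6-31G(d)//B3LYP-D3(BJ)/def2-SVP in the gas phase. Beside it I put a reaction energy of -24.6 kcal/mol in electronic energy between the separate, relaxed molecules of the two sides at B3LYP-D3(BJ)/6-31G(d)//B3LYP-D3(BJ)/def2-SVP in the gas phase. The pair under the different name comes to a reaction energy of -21.9 kcal/mol in electronic energy between the separate, relaxed molecules of the two sides at M06-2X/6-311+G(d,p)//B3LYP-D3(BJ)/def2-SVP in the gas phase. Its partner has a reaction energy of -21.2 kcal/mol in electronic energy between the separate, relaxed molecules of the two sides at M06-2X/6-31G(d)//B3LYP-D3(BJ)/def2-SVP in the gas phase. The list ends with a reaction energy of -19.9 kcal/mol in electronic energy between the separate, relaxed molecules of the two sides at PBE0-D3(BJ)/def2-TZVP//B3LYP-D3(BJ)/def2-SVP in the gas phase.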